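Reading the drawing of `C/C=C(/C)N[CH:2]=[O:8].[H][H]>>C/C=C(/C)N[CH2:2][OH:8]`: C2 is a carbonyl carbon that bears one hydrogen, sits next to a nitrogen and holds O8 by a double bond, and the other molecule is plain dihydrogen, Ha bonded to Hb. What changes in this step is this: a carbon-hydrogen bond forms, a hydrogen-oxygen bond forms, a hydrogen-hydrogen bond breaks and a carbon-oxygen double bond becomes a single bond; the class of this step holds steps that start from two molecules, taken from a public data set and computed anew, that share one pattern of such changes with it. Membership goes by the changing bonds and by which of them share an atom, not by what else the molecules bear; the largest member has 9 non-hydrogen atoms. The carbonyl molecule is a formamide: the nitrogen on C2 carries one hydrogen and a butenyl group, joined through an alkene carbon that also bears a methyl group. The other alkene carbon bears one hydrogen and the second methyl group, and the two methyl groups are drawn trans across the double bond. O8 has C2 as its one neighbour. Dihydrogen has no substituent at all: Ha and Hb each have just the other as neighbour. No atom in either molecule carries a formal charge. Now the changes. Ha-Hb breaks. Hb ends up on C2, where C2-Hb forms, and Ha ends up on O8, where O8-Ha forms. C2-O8 drops to a single bond. At the saddle point the reacting atoms C2, O8, Ha and Hb form a ring of four atoms. The product carries a hydroxyl group on C2: C2 now bears two hydrogens, the nitrogen and O8, and O8 now bears C2 and Ha. B3LYP-D3(BJ)/def2-SVP for energies, geometries and harmonic frequencies alike, ideal gases at 298.15 K and 1 atm each; in this class two molecules meet at the saddle point, and barriers count from the separated molecules. Three terms lead from the electronic barrier to the free energy of activation: zero-point energy, thermal enthalpy, and minus the temperature times the entropy, each as a change. For this step the calculation gives 64.2 kcal/mol in electronic energy and 72.9 kcal/mol in free energy: its correction is +8.7 kcal/mol. At the saddle point the two partners travel and tumble as one body; the free motion that is lost shows in the entropy term, +8.6 kcal/mol by itself. 44 of this class's steps give a median correction of +8.9 kcal/mol; their middle four fifths span +8.0 kcal/mol to +10.2 kcal/mol; the step told here lies inside that range. With 8.9 kcal/mol added, the electronic barrier met the barrier in free energy within 1.3 kcal/mol in at least four of five counted steps; the same serves for a further step of the class. Applied here the rule yields 73.1 kcal/mol, the calculation 72.9 kcal/mol; that leaves 0.2 kcal/mol, which is inside the margin.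

How often such an estimate holds was counted on some computed cases of the class; for further cases it may hold less often.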